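How far along its path does the saddle point of this rearrangement lie, and does it stand where the others of its class stand?

Good question, and the place to begin is the drawing itself, `CCO[C@H:4]([CH:6]=[CH2:5])[O:3][C:8](C)=[CH2:7]>>CCO/[CH:4]=[CH:6]\[CH2:5][CH2:7][C:8](C)=[O:3]`. Take the left-hand side atom by atom. C4 carries four different groups: a hydrogen, an ethoxy group, the oxygen O3 and the alkene carbon C6. C6 holds one hydrogen and is doubly bonded to C5, a methylene end. O3 bridges C4 and C8. C8 bears a methyl group and is doubly bonded to C7, a second methylene end. Among the reacting atoms, then, the ethoxy group sits on C4 and the methyl group sits on C8, while C5, C6 and C7 carry hydrogens alone. The reactant is an open chain with no ring as drawn.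

As drawn, from left to right, this step is a Claisen-type [3,3]-sigmatropic rearrangement of an allyl vinyl or allyl aryl ether, sulfide or amine.

Now walk the atoms across the arrow and compare the two sides. The two methylene ends meet: C7-C5 forms, and this is the one new bond between atoms that were apart on the left. O3-C4 breaks, and this is the one bond lost outright. The remaining changes are changes of order. C8-O3 rises to a double bond, and O3, once a bridge between two carbons, ends as the oxygen of a ketone on C8. C7-C8 drops to a single bond. At the other end of the chain, C4-C6 rises to a double bond and C6-C5 drops to a single bond.

The two groups keep their places. The methyl group stays on C8, which makes the product a methyl ketone. The ethoxy group stays on C4, which is now an alkene carbon with one hydrogen, and the stereocentre drawn at C4 on the left is gone on the right. Reading the product from the ketone, its chain runs through the methylene groups C7 and C5 to the alkene carbons C6 and C4. It too is an open chain as drawn.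

At the saddle point, the six reacting atoms O3, C4, C6, C5, C7 and C8 form a ring, and the shape of that ring is a boat. The two bonds to watch along the path are C7-C5 and O3-C4.

At B3LYP-D3(BJ)/def2-SVP in the gas phase: electronic energies, counted from the minimum at the reactant end of the path; a bond's progress is the share made of its change in Wiberg bond order between the path's two ends. 23.7 kcal/mol is the barrier, -19.1 kcal/mol the reaction energy. The saddle point has C7-C5 at 2.51 Å (bond order 0.25) and O3-C4 at 2.04 Å (bond order 0.31). The 2,117 steps of its class, computed alike, have a median of 44% for how far the two forming and breaking bonds have come at the saddle point, and eight of ten lie between 37% and 54%; here it is 46% on the mean: this step lies inside that span. Cut in two at their median reaction energy, -16.3 kcal/mol, these steps part so: the more downhill half has its saddle points at a median of 41%, the other half at 46%: in this class the bonds have come less far at the saddle points of the more downhill steps; this step is of the more downhill half. Its class beside two others computed alike, in the order of their median reaction energies; each gives that median and the median of how far the bonds have come at the saddle points: a 1,3-dipolar cycloaddition of an azimine to an alkyne, 158 steps: -51.5 kcal/mol, 30%; this step's class, 2,117 steps: -16.3 kcal/mol, 44%; a 1,3-shift of a silyl group from nitrogen to oxygen, 46 steps: +9.2 kcal/mol, 51%. Within 10 points of the median of this step's class: there lie eight of ten or more of its steps, and so much a next step of the class has to allow for; less far the more downhill that next step is.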